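The bonds to make and unmake in `N#CC[C:4]#[N+:5][S-:1].c1csc([CH:3]=[O:9])c1>>N#CC[C:4]1=[N:5][S:1][C@H:3](c2cccs2)[O:9]1` are C4-O9, S1-C3, C4-N5 and O9-C3. As drawn, from left to right, this step is a 1,3-dipolar cycloaddition of a nitrile sulfide to a carbonyl group. The left side has two molecules. The nitrile sulfide is the chain C4, N5, S1: C4 is triple-bonded to N5, N5 carries a formal positive charge, and S1 carries a formal negative one. Besides N5, C4 holds a methylene group, and that methylene ends in a cyano group. Its partner is an aldehyde: C3 has one hydrogen, a double bond to O9, and a link to a thiophene ring at the ring carbon next to the ring sulfur. The right side has one molecule. C4-O9 forms, and S1-C3 forms. C4-N5 drops to a double bond, and O9-C3 drops to a single bond. C4, N5, S1, C3 and O9 make up a five-membered ring, and the product has no formal charges. C3 now carries four different groups, namely its hydrogen, the thiophene ring, S1 and O9, and the product is drawn as one mirror form at that carbon. The geometries come from B3LYP-D3(BJ)/def2-SVP and stay the same at both levels; all energies are electronic energies in the gas phase; a reaction energy is the difference between the separate, relaxed molecules of the two sides. This step's reaction energy reads -33.8 kcal/mol at B3LYP-D3(BJ)/def2-SVP and -42.4 kcal/mol at ωB97M-V/def2-TZVP; the shift is -8.6 kcal/mol. Among the 63 steps counted for this class, the median shift is -8.3 kcal/mol and eight of ten fall between -10.0 kcal/mol and -6.9 kcal/mol; among those counted, this step lies inside that span. Given a further step of the class, take 8.3 kcal/mol off the value at B3LYP-D3(BJ)/def2-SVP, and the result estimates its reaction energy at ωB97M-V/def2-TZVP, with a margin of 1.7 kcal/mol, as far as that span reaches from the median; the margin is on the shift between the two levels alone, not on how accurate either level is. On this step: -33.8 kcal/mol less 8.3 kcal/mol gives -42.1 kcal/mol; at ωB97M-V/def2-TZVP the calculation gives -42.4 kcal/mol; 0.3 kcal/mol apart, inside the margin.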